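`CC(C)O[C:2]1=[CH:1][C@H:5]2O[C@@H:7]1[CH:4]=[CH:9]2>>CC(C)O[c:2]1[cH:1][cH:5]o[cH:7]1.[CH:9]#[CH:4]`

`Fc1cc(F)cc([C:2]2=[CH:1][C@@H:5]3O[C@H:7]2[CH:4]=[CH:9]3)c1>>Fc1cc(F)cc(-[c:2]2[cH:1][cH:5]o[cH:7]2)c1.[CH:9]#[CH:4]`

As drawn, from left to right, either reaction is a retro-Diels-Alder loss of an alkyne from a 7-oxanorbornadiene to a furan.

The single change between the two structures is the group on C2: the isopropoxy member carries an isopropoxy group there, joined through its oxygen atom, and the 3,5-difluorophenyl member carries a 3,5-difluorophenyl ring, joined through a ring carbon. The rest of the two reactants is the same. Each reactant has a six-membered carbon ring spanned by one bridging oxygen atom, and that ring holds two carbon-carbon double bonds. In the labelled drawing, the oxygen links the bridgehead atoms C5 and C7. C1 and C2, joined by one double bond, connect C5 to C7 along one side; C9 and C4, joined by the other double bond, connect them along the other side.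

In both members, C5-C9 and C7-C4 break. The C4-C9 unit departs as ethyne, and C4-C9 rises to a triple bond. In the ring that remains, C5-C1 and C2-C7 rise to double bonds and C1-C2 drops to a single bond. The bridging oxygen keeps its bonds to C5 and C7 and becomes the ring oxygen of the furan, a five-membered ring. C2 keeps all its neighbours, the group included, and is directly bonded to C7, one of the two bridgehead atoms that lose a bond. The products of each member are ethyne and the furan bearing that member's group on C2.

The two barriers have the same kind of zero: the reactant at its lowest located minimum; the geometries come from B3LYP-D3(BJ)/def2-SVP for both kinds of energy, the harmonic frequencies from the same level; no lower barrier is named where the two lie within 1.0 kcal/mol; all barriers here come from one level, B3LYP-D3(BJ)/def2-SVP, in the gas phase; the free energies are for 298.15 K, each molecule taken as an ideal gas at 1 atm.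

In electronic energy, the isopropoxy member has a barrier of 38.8 kcal/mol and the 3,5-difluorophenyl member one of 36.8 kcal/mol; the 3,5-difluorophenyl member's is the lower by 2.0 kcal/mol.

In free energy the barrier is 34.9 kcal/mol for the isopropoxy member and 33.1 kcal/mol for the 3,5-difluorophenyl member; the 3,5-difluorophenyl member's is the lower by 1.8 kcal/mol.

The change from electronic energy to free energy moves the isopropoxy member's barrier by -3.9 kcal/mol and the 3,5-difluorophenyl member's by -3.7 kcal/mol; taken as the 3,5-difluorophenyl member's barrier less the isopropoxy member's, the gap is -2.0 kcal/mol in electronic energy and -1.8 kcal/mol in free energy, a move of 0.2 kcal/mol.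

For the 202 pairs counted in this class, which 157 reactions make up, the median size of a barrier's move is 3.7 kcal/mol, that of a gap's move 0.2 kcal/mol; 0.5 kcal/mol or less is the move of eight gaps in ten; among the 95 pairs with a called gap in electronic energy the order is the same in free energy for 82, the other way round for none and too close to call for 13; the count takes in this pair too.

With a further pair of the class in view, the estimate of the gap in free energy is the gap in electronic energy, to within 0.5 kcal/mol in eight cases of ten; against a gap's 0.2 kcal/mol, a barrier's own median move is 3.7 kcal/mol: twice as much or more; none of these numbers says how accurate the harmonic treatment is.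

The gap of this pair moves by 0.2 kcal/mol, which lies within the 0.5 kcal/mol that covers eight cases of ten; the 3,5-difluorophenyl member has the lower barrier in electronic energy and in free energy alike: the order holds.

How often such an estimate holds was counted on some computed cases of the class; for further cases it may hold less often.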